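Exam question: what is "the barrier" of the step `O=c1o[cH:8][cH:5][cH:3][cH:1]1.CC[C:6](C=O)=[CH2:4]>>CC[C@:6]1(C=O)[C@@H:8]2OC(=O)[C@@H:1]([CH:3]=[CH:5]2)[CH2:4]1`, and which numbers does its one saddle point carry?

Two bonds have to be made. C1-C4 forms between the ring carbon beside the carbonyl group and the methylene end of the alkene, and C8-C6 forms between the ring carbon beside the ring oxygen and the alkene carbon that bears the ethyl and formyl groups. In the same step C4-C6 drops to a single bond, C1-C3 and C5-C8 drop to single bonds, and C3-C5 rises to a double bond. The ring oxygen and the carbonyl group end up as a bridge between C1 and C8. As drawn, from left to right, this step is a Diels-Alder reaction of a 2-pyrone with an alkene. The transition state is s-cis: the non-reacting carbonyl group on C6 has its oxygen on the same side of its bond to C6 as the double bond C4-C6.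

How high is the saddle point above the two separated molecules? How far does that height move when the kind of energy changes, and how far when the method changes on the same structures?

The setting, unless another is named: electronic energy, ωB97M-V/def2-TZVP//B3LYP-D3(BJ)/def2-SVP, the gas phase; a barrier is measured from the separated molecules. In that setting the step faces a barrier of 19.0 kcal/mol above the separated molecules, in electronic energy at ωB97M-V/def2-TZVP//B3LYP-D3(BJ)/def2-SVP in the gas phase.

Zero-point energy is the first term to enter, and the step now shows a barrier of 20.3 kcal/mol above the separated molecules, in electronic energy with zero-point energy at ωB97M-V/def2-TZVP//B3LYP-D3(BJ)/def2-SVP in the gas phase. For the same term, the barrier, counted from the separated molecules, rises by 1.3 kcal/mol when electronic energy with zero-point energy takes the place of electronic energy at B3LYP-D3(BJ)/def2-SVP in the gas phase. Enthalpy is the next kind, and the saddle point stands at a barrier of 19.8 kcal/mol above the separated molecules, in enthalpy at ωB97M-V/def2-TZVP//B3LYP-D3(BJ)/def2-SVP in the gas phase. For enthalpy, the barrier, counted from the separated molecules, moves by 0.8 kcal/mol, which counts as about the same, when enthalpy takes the place of electronic energy at B3LYP-D3(BJ)/def2-SVP in the gas phase.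

Free energy comes next, and the harmonic treatment gives a barrier of 33.8 kcal/mol above the separated molecules, in free energy (harmonic, 1 atm) at ωB97M-V/def2-TZVP//B3LYP-D3(BJ)/def2-SVP in the gas phase. In that treatment, the barrier, counted from the separated molecules, rises by 14.8 kcal/mol when free energy (harmonic, 1 atm) takes the place of electronic energy at B3LYP-D3(BJ)/def2-SVP in the gas phase. The low modes are the next thing to vary, and the treatment after Grimme gives a barrier of 34.2 kcal/mol above the separated molecules, in free energy (low modes after Grimme, 1 atm) at ωB97M-V/def2-TZVP//B3LYP-D3(BJ)/def2-SVP in the gas phase. Here, the barrier, counted from the separated molecules, rises by 15.2 kcal/mol when free energy (low modes after Grimme, 1 atm) takes the place of electronic energy at B3LYP-D3(BJ)/def2-SVP in the gas phase.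

A standard state names the reference at which every species is counted, and for a dissolved species that reference is a fixed concentration in place of a fixed pressure. Changing the standard state in the harmonic treatment gives a barrier of 31.9 kcal/mol above the separated molecules, in free energy (harmonic, 1 M) at ωB97M-V/def2-TZVP//B3LYP-D3(BJ)/def2-SVP in the gas phase. In the same terms, the barrier, counted from the separated molecules, rises by 12.9 kcal/mol when free energy (harmonic, 1 M) takes the place of electronic energy at B3LYP-D3(BJ)/def2-SVP in the gas phase. With the low modes after Grimme and that concentration, the step shows a barrier of 32.3 kcal/mol above the separated molecules, in free energy (low modes after Grimme, 1 M) at ωB97M-V/def2-TZVP//B3LYP-D3(BJ)/def2-SVP in the gas phase. For that pairing, the barrier, counted from the separated molecules, rises by 13.3 kcal/mol when free energy (low modes after Grimme, 1 M) takes the place of electronic energy at B3LYP-D3(BJ)/def2-SVP in the gas phase.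

The kind of energy now returns to electronic, the geometries stay fixed, and the question turns to the method. One set of structures, the saddle point and the minima on both sides as optimised at B3LYP-D3(BJ)/def2-SVP, gives a barrier in electronic energy above the separated molecules in the gas phase of 14.0 kcal/mol at B3LYP-D3(BJ)/def2-SVP, 14.9 kcal/mol at M06-2X/6-31G(d), 11.0 kcal/mol at PBE0-D3(BJ)/def2-SVP, 14.6 kcal/mol at PBE0-D3(BJ)/def2-TZVP and 19.0 kcal/mol at ωB97M-V/def2-TZVP. Taking the other methods in turn, with B3LYP-D3(BJ)/def2-SVP as the reference, M06-2X/6-31G(d)//B3LYP-D3(BJ)/def2-SVP moves the barrier, counted from the separated molecules, by no more than 0.9 kcal/mol, which counts as about the same, in electronic energy in the gas phase. Next, with B3LYP-D3(BJ)/def2-SVP as the reference, PBE0-D3(BJ)/def2-SVP//B3LYP-D3(BJ)/def2-SVP gives a barrier, counted from the separated molecules, that is 3.0 kcal/mol lower, in electronic energy in the gas phase. Finally, with B3LYP-D3(BJ)/def2-SVP as the reference, PBE0-D3(BJ)/def2-TZVP//B3LYP-D3(BJ)/def2-SVP moves the barrier, counted from the separated molecules, by no more than 0.6 kcal/mol, which counts as about the same, in electronic energy in the gas phase.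

Where does the step lead? The step has a reaction energy of -23.1 kcal/mol between the minima at the two ends of the path, in electronic energy at ωB97M-V/def2-TZVP//B3LYP-D3(BJ)/def2-SVP in the gas phase. The path shows a reaction energy of -15.7 kcal/mol between the minima at the two ends of the path, in electronic energy at B3LYP-D3(BJ)/def2-SVP in the gas phase.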